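`[H]/[N:2]=[NH+:1]\[CH-:5]C.[H]/N=[CH:9]/C`

Ask of every barrier which level gave it. Start with the ring in which the bonds change: at the saddle point the reacting atoms C5, N1, N2, C9 and H9 form a ring of five atoms. The whole step is `[H]/[N:2]=[NH+:1]\[CH-:5]C.[H]/N=[CH:9]/C>>[H]/N=[C:9](/C)[NH:2][NH:1][CH2:5]C`.

What can be read off the drawn structures? One partner, `[H]/[N:2]=[NH+:1]\[CH-:5]C`, carries a formal negative charge on C5 and a formal positive charge on N1, with N2 doubly bonded to N1. The other partner, `[H]/N=[CH:9]/C`, holds H9 on its imine carbon C9. In the product `[H]/N=[C:9](/C)[NH:2][NH:1][CH2:5]C` two new bonds appear. C5-H9 forms. N2-C9 forms. To pay for them, C9-H9 breaks. The drawn double bond N2-N1 drops to a single bond, and both formal charges are gone. The imine carbon keeps its double bond to nitrogen and its methyl group; it merely exchanges a hydrogen for a nitrogen.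

So much for the drawing. How high is the climb to that five-membered arrangement? Before any answer, one has to know what kind of number is meant. The convention is this: the level is B3LYP-D3(BJ)/def2-SVP in the gas phase and the energies are given in electronic energy, unless something else is named; a barrier is counted from the separated molecules.

At the geometry's own level the calculation gives a barrier of 26.9 kcal/mol in electronic energy above the separated molecules at B3LYP-D3(BJ)/def2-SVP in the gas phase.

How much of that figure hangs on the dispersion term? The same functional stripped of the term, applied as a single point, gives a barrier of 32.9 kcal/mol in electronic energy above the separated molecules at B3LYP/def2-SVP//B3LYP-D3(BJ)/def2-SVP in the gas phase. The calculation finds that at B3LYP-D3(BJ)/def2-SVP, in electronic energy, the D3(BJ) dispersion term lowers the barrier, counted from the separated molecules, by 6.1 kcal/mol.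

What does another functional with another basis set say of the same structures? The calculation gives a barrier of 33.1 kcal/mol in electronic energy above the separated molecules at M06-2X/def2-TZVP//B3LYP-D3(BJ)/def2-SVP in the gas phase. Against the starting value, going from B3LYP-D3(BJ)/def2-SVP to M06-2X/def2-TZVP//B3LYP-D3(BJ)/def2-SVP, in electronic energy in the gas phase, raises the barrier, counted from the separated molecules, by 6.2 kcal/mol.

One further functional remains to be asked, in that same basis set. Here the calculation gives a barrier of 32.3 kcal/mol in electronic energy above the separated molecules at ωB97M-V/def2-TZVP//B3LYP-D3(BJ)/def2-SVP in the gas phase. Set beside the geometry's own level, going from B3LYP-D3(BJ)/def2-SVP to ωB97M-V/def2-TZVP//B3LYP-D3(BJ)/def2-SVP, in electronic energy in the gas phase, raises the barrier, counted from the separated molecules, by 5.4 kcal/mol.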